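The methyl member: `C[C:7]([CH:5]=[CH2:2])=[CH2:6].C[CH:8]=[S:3]>>C[C:7]1=[CH:5][CH2:2][S:3][C@H:8](C)[CH2:6]1`

The phenyl member: `C[C:7]([CH:5]=[CH2:2])=[CH2:6].c1ccc([CH:8]=[S:3])cc1>>C[C:7]1=[CH:5][CH2:2][S:3][C@H:8](c2ccccc2)[CH2:6]1`

Read from left to right, both reactions drawn here are of one class: each is a hetero-Diels-Alder reaction of a diene with a thiocarbonyl compound.

One change separates the two structures: the group on C8 is methyl in the methyl member and phenyl in the phenyl member. That group sits directly on a reacting atom: C8 takes on a new bond and keeps the group through the whole reaction. The diene is isoprene in both members, a four-carbon chain C6, C7, C5, C2 with a double bond at each end and its own methyl group on C7. The partner is a thioaldehyde: thioacetaldehyde in the methyl member, thiobenzaldehyde in the phenyl member, each with a carbon-sulfur double bond between C8 and S3 and one hydrogen on C8.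

The bond changes are the same in both members. Two bonds form: C6-C8 and C2-S3. No bond breaks completely. C8-S3 drops to a single bond, C6-C7 drops to a single bond, C5-C2 drops to a single bond, and C7-C5 rises to a double bond. Each product is a dihydrothiopyran, a ring of six atoms: S3, C2, C5, C7, C6 and C8. Its one ring double bond lies between C7 and C5, and C7 still carries the diene's methyl group. C8 is a stereocentre that holds the varied group, with the phenyl ring outside the new ring in the phenyl member's product.

The energies at both levels rest on the geometries optimised at B3LYP-D3(BJ)/def2-SVP; which barrier is the lower is said only for gaps over 1.0 kcal/mol; for either member a barrier is the height above the separated molecules; electronic energy and the gas phase apply to every barrier here.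

The methyl member comes to a barrier of 9.8 kcal/mol at M06-2X/def2-TZVP, the phenyl member to one of 8.2 kcal/mol: the two lie 1.6 kcal/mol apart, and the phenyl member has the lower barrier.

The barriers at ωB97M-V/def2-TZVP are 10.8 kcal/mol for the methyl member and 8.8 kcal/mol for the phenyl member: the two lie 2.0 kcal/mol apart, and the phenyl member has the lower barrier.

From M06-2X/def2-TZVP to ωB97M-V/def2-TZVP the methyl member's barrier moves by +1.0 kcal/mol and the phenyl member's by +0.6 kcal/mol; with its sign, as the phenyl member's barrier less the methyl member's, the gap reads -1.6 kcal/mol and then -2.0 kcal/mol: a move of 0.4 kcal/mol.

Over 31 counted pairs, made of 52 reactions of this class, the median size of a barrier's move is 0.7 kcal/mol, that of a gap's move 0.1 kcal/mol; 0.2 kcal/mol or less is the move of eight gaps in ten; where the gap is called at M06-2X/def2-TZVP, in 16 pairs, the order holds at ωB97M-V/def2-TZVP in 14, turns in none and is too close to call in 2; this pair is one of those counted.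

With a further pair of the class in view, take the gap at M06-2X/def2-TZVP as the estimate of the gap at ωB97M-V/def2-TZVP, usually to within 0.2 kcal/mol; against a gap's 0.1 kcal/mol, a barrier's own median move is 0.7 kcal/mol: twice as much or more; what is counted is what the change of level does to a pair's gap, not the error of either level.

The gap of this pair moves by 0.4 kcal/mol, which lies beyond the 0.2 kcal/mol that covers eight cases of ten; and the order stands: the lower barrier is the phenyl member's at M06-2X/def2-TZVP and at ωB97M-V/def2-TZVP.

How often such an estimate holds was counted on some computed cases of the class; for further cases it may hold less often.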